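`C/[CH:3]=[CH:2]/[CH:9]=[CH2:1].O=C1C=CC(=O)[CH:7]=[C:4]1Br`

Start with what stays the same, and check it against the drawing. Both reactions use the same dienophile, `O=C1C=CC(=O)[CH:7]=[C:4]1Br`, a six-membered ring with two carbonyl groups, bromine on C4 and hydrogen on C7. Both also use a four-carbon diene chain, C1, C9, C2, C3, ending in a methylene group at C1. The methyl member is drawn as `C/[CH:3]=[CH:2]/[CH:9]=[CH2:1].O=C1C=CC(=O)[CH:7]=[C:4]1Br>>C[C@H:3]1[CH:2]=[CH:9][CH2:1][C@H:7]2C(=O)C=CC(=O)[C@@:4]12Br`. C1 joins C7 and C3 joins C4, so two bonds form and a new six-membered ring closes. In that ring C9-C2 rises to a double bond, while C1-C9, C2-C3 and C7-C4 each drop to a single bond.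

Only the group on C3 differs. The bromo member starts from `[CH2:1]=[CH:9]/[CH:2]=[CH:3]/Br`, with bromine on C3 where the methyl member has a methyl group. C3 gains a bond in this reaction: the change sits on a reacting atom, at one end of the new bond C3-C4. Three things have to be known. How high is the barrier in each member? Does the C3-C4 distance at the transition state differ? Does anything else differ, at C1-C7 or at the end of the step?

Energies need a convention: the level is ωB97M-V/def2-TZVP//B3LYP-D3(BJ)/def2-SVP in the gas phase and the energies are given in electronic energy, unless something else is named; a barrier is counted from the separated molecules. For the swap on C3, going from the methyl member to the bromo member raises the barrier in electronic energy above the separated molecules at ωB97M-V/def2-TZVP//B3LYP-D3(BJ)/def2-SVP in the gas phase by 3.1 kcal/mol, from 10.7 kcal/mol to 13.8 kcal/mol.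

That is a statement about energy alone. The structures still have to be inspected, and the bond to measure next is C3-C4. C3-C4 at the transition state of the methyl member, 2.75 Å, is longer than that bond at the transition state of the bromo member, 2.68 Å. What about C1-C7, and how far has each bond come? The measure of progress needs defining: by bond order is meant the Wiberg bond order in the IAO basis, at B3LYP-D3(BJ)/def2-SVP. The two members are about the same in the C1-C7 distance, the share of its change in bond order that C1-C7 has made and the share of its change in bond order that C3-C4 has made, all at the transition state.

That leaves the order inside each member to check. In the methyl member, C3-C4 at the transition state of the methyl member, 2.75 Å, is longer than C1-C7, 1.96 Å, and C1-C7 is further along than C3-C4 at the transition state of the methyl member. In the bromo member, C1-C7 at the transition state of the bromo member, 1.96 Å, is shorter than C3-C4, 2.68 Å, and C1-C7 is further along than C3-C4 at the transition state of the bromo member.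

Where on the path do these transition states stand? The transition state is early in both members. Does the end of the step tell the two members apart? The reaction energy in electronic energy between the separate, relaxed molecules of the two sides at ωB97M-V/def2-TZVP//B3LYP-D3(BJ)/def2-SVP in the gas phase for the methyl member, -42.5 kcal/mol, and that for the bromo member, -43.3 kcal/mol, are about the same.

Does the C3-C4 distance at the transition state go along with the barrier here?

In this pair the lower barrier in electronic energy above the separated molecules at ωB97M-V/def2-TZVP//B3LYP-D3(BJ)/def2-SVP in the gas phase goes with the longer C3-C4 distance at the transition state.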